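The 4-bromophenyl member: `C[C:2](=[O:3])[CH:7]=[C:1]=[O:8].Brc1ccc([C:10]#[CH:9])cc1>>C[c:2]1[o:3][cH:9][c:10](-c2ccc(Br)cc2)[c:1](=[O:8])[cH:7]1`

The methyl member: `C[C:2](=[O:3])[CH:7]=[C:1]=[O:8].C[C:10]#[CH:9]>>C[c:2]1[o:3][cH:9][c:10](C)[c:1](=[O:8])[cH:7]1`

The two reactions drawn here belong to one class: read from left to right, each is a [4+2] cycloaddition of an alpha-oxoketene with an alkyne to a 4H-pyran-4-one.

Both the 4-bromophenyl member and the methyl member start from the same alpha-oxoketene. It has a methyl group on C2, and C2 carries a double bond to O3. C2 is joined to C7, which bears one hydrogen, and C7 has a double bond to the ketene carbon C1, which in turn has a double bond to O8. The partner in each reaction is a terminal alkyne, with a triple bond between C9 and C10 and a hydrogen on C9.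

Two bonds form, the same two in both members: O3-C9 and C1-C10. No bond breaks outright. As drawn, O3-C2 drops to a single bond, C7-C1 drops to a single bond, C2-C7 rises to a double bond, and C9-C10 goes from triple to double.

The one group that changes is the substituent on C10. In the 4-bromophenyl member it is a phenyl ring with bromine opposite the point of attachment; in the methyl member it is a methyl group. Either way it sits directly on a reacting atom, one end of the new bond to C1.

Each product is a pyranone with a six-membered ring. The ring runs O3, C9, C10, C1, C7, C2 and back to O3. C1 carries O8 as the ring carbonyl, and C2 carries the methyl group that came with the alpha-oxoketene.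

The zero of both barriers is the separated molecules; gaps of 1.0 kcal/mol or less are left uncalled; each structure is the one optimised at B3LYP-D3(BJ)/def2-SVP, whatever the level of its energy; the kind of energy and the medium stay the same throughout: electronic energy, in the gas phase.

At B3LYP/def2-SVP the barrier is 23.8 kcal/mol for the 4-bromophenyl member and 22.1 kcal/mol for the methyl member: the two lie 1.7 kcal/mol apart, and the methyl member has the lower barrier.

For the 4-bromophenyl member the barrier at B3LYP-D3(BJ)/def2-SVP is 16.9 kcal/mol, for the methyl member it is 16.5 kcal/mol; the gap, 0.4 kcal/mol, is too close to call.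

Going from B3LYP/def2-SVP to B3LYP-D3(BJ)/def2-SVP, the barrier of the 4-bromophenyl member moves by -6.9 kcal/mol, that of the methyl member by -5.6 kcal/mol; the gap between the two, counted as the methyl member's barrier less the 4-bromophenyl member's, changes from -1.7 kcal/mol to -0.4 kcal/mol, by 1.3 kcal/mol.

Across 299 counted pairs of 216 reactions in this class, the sizes of the moves have these medians: 5.7 kcal/mol for a barrier, 0.3 kcal/mol for a gap; for eight of ten gaps the move is 0.6 kcal/mol or less; 177 of the pairs have a gap that is called at B3LYP/def2-SVP: at B3LYP-D3(BJ)/def2-SVP the order is kept in 172 of these, turned round in none and too close to call in 5; this pair is among those counted.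

Turning to a further pair of the class, the gap at B3LYP/def2-SVP stands for the gap at B3LYP-D3(BJ)/def2-SVP, give or take 0.6 kcal/mol in eight cases of ten; a single barrier is another matter: its median move, 5.7 kcal/mol, is at least twice the gap's, 0.3 kcal/mol; these numbers are on the change of level alone, not on how true either level is.

For this pair the gap's move is 1.3 kcal/mol: beyond the 0.6 kcal/mol of eight in ten; and the order that is called at B3LYP/def2-SVP cannot be called at B3LYP-D3(BJ)/def2-SVP.

How often such an estimate holds was counted on some computed cases of the class; for further cases it may hold less often.

With the geometries unchanged, a better level, ωB97M-V/def2-TZVP, gives barriers of 25.0 kcal/mol for the 4-bromophenyl member and 25.0 kcal/mol for the methyl member.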